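The forecaster in this case could see the structures of the reaction and the bonds that change, and it saw no number from the calculation. The reaction as drawn is `C(Nc1ccc(cc1)-c1nc2ccc(C)cc2s1)(=O)c1[c:5](c2c(CCCC2)n(c1=O)Cc1occc1)[O-:6].[CH2:7]([Cl:9])C(NC)=O>>c1c(ccc(-c2sc3c(n2)ccc(C)c3)c1)NC(=O)c1[c:5]([O:6][CH2:7]C(NC)=O)c2c(CCCC2)n(Cc2occc2)c1=O.[Cl-:9]`.

The step is a displacement of halide from an alkyl halide by an aryloxide.

The substrate is an anion. O6 carries the formal negative charge and is bonded to the ring carbon C5, which stands next to the ring carbon bearing the side-chain carboxamide. The chloroacetamide offers C7, a methylene carbon between Cl9 and the amide carbonyl. O6-C7 forms and C7-Cl9 breaks. In the product O6 is bonded to both C5 and C7, and Cl9 appears as chloride. What the drawing leaves open is the height of the barrier and the lengths of these two bonds at the transition state.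

The forecaster reasoned that the charge on O6 would be spread over the ring and the two nearby carbonyl groups, and that this oxygen would be a poor nucleophile. The forecaster judged that the amide carbonyl would activate the chloroacetamide. It reasoned that ion-dipole attraction would pull the partners together, and that the electronic energy of the transition state should lie close to that of the separated reactants. The forecaster assumed that bringing two molecules together would cost free energy on top of that. The forecaster thought that chloride would be stabilised little better than this oxyanion, and it inferred that the step would be only modestly exergonic. The forecaster concluded from these arguments with one figure for the barrier and one length each for O6-C7 and C7-Cl9 in the transition structure.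

A neural network potential named OrbMol v2 supplied both energies and geometries.

The scale is gas-phase free energy (low modes after Grimme, at 298 K and 1 atm), from the separate molecules, save where noted.

The first question is how high the barrier stands. The calculation assigns the step a barrier of 29.0 kcal/mol. The path began from a single starting conformer.

The blind forecast of 17.0 kcal/mol for the barrier came out 12.0 kcal/mol too low.

The next question concerns the saddle point itself. The three reacting atoms stand with O6-C7-Cl9 at 171° at the saddle.

GFN2-xTB provided the Wiberg bond orders and the charges.

Around the attacked carbon the computed structure shows O6-C7 with a bond order of 0.48 at the saddle point and C7-Cl9 with a bond order of 0.33. The oxygen's bond to the ring carbon appears as C5-O6 with a bond order of 1.22. Between the two partners, the substrate has given up charge at the transition state, and the chloroacetamide has taken up charge at the saddle point.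

Now the lengths of the two changing bonds. The bond to chlorine appears in the reactant as C7-Cl9 at 1.79 Å at the reactant end of the path. The saddle point has a C7-Cl9 distance of 2.42 Å at the transition state.

The guess of 2.22 Å for C7-Cl9 came out 0.20 Å too short.

The bond to oxygen appears in the product as O6-C7 at 1.45 Å in the path's last minimum. The saddle point has O6-C7 at 1.86 Å at the saddle point.

The forecast of 1.95 Å for O6-C7 was 0.09 Å too long. The potential mimics ωB97M-V/def2-TZVPD.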